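`Br[C:3]([CH:2]=[CH2:6])=[CH2:8].COC[CH:4]=[O:9]>>COC[C@H:4]1[CH2:8][C:3](Br)=[CH:2][CH2:6][O:9]1`

`Br[C:3]([CH:2]=[CH2:6])=[CH2:8].C1CC1[CH:4]=[O:9]>>Br[C:3]1=[CH:2][CH2:6][O:9][C@@H:4](C2CC2)[CH2:8]1`

Read from left to right, both reactions drawn here are of one class: each is a hetero-Diels-Alder reaction of a diene with a heterodienophile.

The diene is the same in the methoxymethyl member and the cyclopropyl member: a chain of four carbons, C8, C3, C2 and C6, with double bonds at C8-C3 and C2-C6 and a bromine atom on C3. The partner in each member is an aldehyde, whose carbon C4 is double-bonded to the oxygen O9 and carries one hydrogen. In both members two bonds form, C8-C4 and C6-O9. C8-C3, C2-C6 and C4-O9 each drop to a single bond, and C3-C2 rises to a double bond. The one group that is changed sits directly on C4, an atom that gains a bond. In the methoxymethyl member, C4 carries a methylene joined to an ether oxygen, which bears a methyl group. In the cyclopropyl member, C4 carries a ring of three carbons, attached through one of them. Each product is a ring of six atoms: O9, C4, C8, C3, C2 and C6. The bromine atom stays on C3, now an alkene carbon of the ring. C4 is a stereocentre as drawn, bonded to O9, C8, a hydrogen and the changed group.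

No structure is optimised anew for the other kind of energy: geometries and harmonic frequencies are those of B3LYP-D3(BJ)/def2-SVP; the barriers are given at B3LYP-D3(BJ)/def2-SVP, in the gas phase, all of them; a gap is called only where it is larger than 1.0 kcal/mol; both members' barriers are counted from the separated molecules; 298.15 K and 1 atm, ideal gas, are the conditions of the free energies; the free energy, unlike the electronic energy, counts that two separate molecules give up free motion to reach one saddle point.

In electronic energy the calculation gives 15.3 kcal/mol for the methoxymethyl member and 22.3 kcal/mol for the cyclopropyl member, a gap of 7.0 kcal/mol with the methoxymethyl member as the lower.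

In free energy one finds a barrier of 30.8 kcal/mol for the methoxymethyl member and of 37.3 kcal/mol for the cyclopropyl member; between the two lies a gap of 6.5 kcal/mol, the methoxymethyl member being the lower.

From electronic energy to free energy the methoxymethyl member's barrier moves by +15.5 kcal/mol and the cyclopropyl member's by +15.0 kcal/mol; the cyclopropyl member's barrier less the methoxymethyl member's makes a gap of +7.0 kcal/mol before the change and of +6.5 kcal/mol after, a move of 0.5 kcal/mol.

Among 509 counted pairs that 516 reactions of the class form, a gap moves by 0.4 kcal/mol in the median where a barrier moves by 15.2 kcal/mol (sizes alone), and by 0.7 kcal/mol or less in eight pairs of ten; counted over the 357 pairs whose gap is called in electronic energy: the same order in free energy in 325, the other order in none, too close to call in 32; this pair is one of those counted.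

Turning to a further pair of the class, carry the gap over from electronic energy to free energy unchanged and allow 0.7 kcal/mol, which covers eight cases of ten; against a gap's 0.4 kcal/mol, a barrier's own median move is 15.2 kcal/mol: twice as much or more; how true the harmonic treatment is lies outside these numbers.

For this pair the gap's move is 0.5 kcal/mol: within the 0.7 kcal/mol that covers eight cases of ten; the order of the two holds, with the methoxymethyl member the lower in electronic energy as in free energy.

How often such an estimate holds was counted on some computed cases of the class; for further cases it may hold less often.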